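Three bonds are at stake in `c1coc([C:6]2([C:8](=[O:3])[N-:5][Br:2])CC2)c1>>c1coc([C:6]2([N:5]=[C:8]=[O:3])CC2)c1.[Br-:2]`: C6-N5, C6-C8 and N5-Br2. Read from the labels, C6-N5 is the new bond, C6-C8 breaks and N5-Br2 breaks. C8-N5 rises to a double bond. C6 trades C8 for N5 as a partner, and C8 keeps both N5 and O3. C6 is a member of the three-membered carbon ring and also bears the five-membered ring with its oxygen; both rings stay attached to C6 on the right-hand side. The negative charge stands on N5 on the left and on Br2 on the right. The step drawn here, read from left to right, is a Hofmann rearrangement of an N-haloamide anion to an isocyanate and a halide ion.

What does a sceptic have to ask of this step? One saddle point joins these two ends, yet its barrier can be quoted as several different numbers. Counted from which structure? Worked out at which level? How far apart do the quoted values lie?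

Any figure needs its terms stated: unless something else is named, barriers are counted from the reactant at its lowest located minimum and given in electronic energy, in a conductor-like polarizable continuum model of water, at ωB97M-V/def2-TZVP//B3LYP-D3(BJ)/ma-def2-SVP (with p functions on hydrogen); the geometries were optimised in that medium too. For this saddle point the calculation gives a barrier of 19.6 kcal/mol in electronic energy above the reactant at its lowest located minimum at ωB97M-V/def2-TZVP//B3LYP-D3(BJ)/ma-def2-SVP (with p functions on hydrogen) in a conductor-like polarizable continuum model of water.

Where else can the count start? The reactant here is one anion, `O=C([N-]Br)C1(c2ccco2)CC1`, so the count involves one molecule. The path has a minimum of its own at that end, and a second count starts there, with a barrier of 19.6 kcal/mol in electronic energy above the minimum at the reactant end of the path at ωB97M-V/def2-TZVP//B3LYP-D3(BJ)/ma-def2-SVP (with p functions on hydrogen) in a conductor-like polarizable continuum model of water.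

Now the level of theory: what becomes of the figure when the geometries stay put and the level alone changes? One set of structures, the saddle point and the minima on both sides as optimised at B3LYP-D3(BJ)/ma-def2-SVP (with p functions on hydrogen), gives a barrier in electronic energy above the reactant at its lowest located minimum in a conductor-like polarizable continuum model of water of 14.5 kcal/mol at B3LYP-D3(BJ)/ma-def2-SVP (with p functions on hydrogen), 13.5 kcal/mol at B3LYP-D3(BJ)/def2-TZVP, 19.2 kcal/mol at M06-2X/def2-TZVP, 16.9 kcal/mol at PBE0-D3(BJ)/def2-TZVP and 19.6 kcal/mol at ωB97M-V/def2-TZVP.

Where does the step lead? On the right stand the isocyanate `[O:3]=[C:8]=[N:5][C:6]1(c2ccco2)CC1`, with N5 now joined to C6 and C8, and the halide ion `[Br-]`. The energy between the two ends needs the same care about how it was obtained. The path closes with a -41.3 kcal/mol reaction energy in electronic energy between the minima at the two ends of the path at B3LYP-D3(BJ)/ma-def2-SVP (with p functions on hydrogen) in a conductor-like polarizable continuum model of water. The step ends on a -38.4 kcal/mol reaction energy in electronic energy between the minima at the two ends of the path at ωB97M-V/def2-TZVP//B3LYP-D3(BJ)/ma-def2-SVP (with p functions on hydrogen) in a conductor-like polarizable continuum model of water.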